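The molecule is `n1c(C)[n:4][c:1]2[n:5](-[c:7]3[cH:6]cc(C(C)C)c[c:3]3[Br:8])[n:2]nc2c1N1CCCC1`. Begin at the methyl group, which sits on the pyrimidine carbon lying between two ring nitrogens, one of them N4. Walking on from that carbon, away from N4, the ring passes its other nitrogen and then the carbon bearing the pyrrolidine, joined through the pyrrolidine nitrogen. The next carbon is shared with a five-membered triazole ring, whose three nitrogens follow in a row, the last two being N2 and N5. C1 closes the triazole and, bonded to N4, closes the pyrimidine as well. N5 carries a benzene ring with an isopropyl group opposite C7, and the single bond N5-C7 is the moving part. No bond forms or breaks: this is a biaryl-type turn through the plane. Of the four atoms beside the axis, C1 belongs to a fused ring, N2 is bare, C3 bears a bromine and C6 bears a hydrogen. In the flat form C1 lines up with C6, and N2 with C3. A second flat form, C1 beside C3, was left out.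

The forecaster, given only the drawing and the motion, judged the fused side of the axis to offer little bulk, reasoning that N2 carried only a lone pair, C1 had no hydrogen, and the five-membered ring splayed its outer angles wide. On the aryl side it counted the bromine on C3 as the only real obstacle and dismissed the isopropyl, pyrrolidine and methyl groups as too remote to matter. It therefore pictured a start twisted but short of perpendicular, with conjugation and a weak attraction between the hydrogen on C6 and N4 pulling towards flatness while bromine against the lone pair of N2 pulled away. It took the flat form in view to be the easier of the two, reasoning that bromine there met a bare lone pair and not the fuller fused edge. Contact and lone-pair repulsion were expected to cost energy, though it thought the splayed geometry and some in-plane bending relieved part of that. Regained conjugation and the hydrogen contact with N4 were counted as paying back part of the cost as well, and it settled on a modest barrier.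

Coordinates and energies rest on the neural network potential OrbMol v2. What does the path do to the two rings? The twist of one ring against the other reads 0° in the transition structure, against about 70° in the form it leaves and about 70° in the form it reaches. At the transition state the dihedral angle C1-N5-C7-C3 comes to 180°. The potential approximates ωB97M-V/def2-TZVPD. How tight are the two edges at the crossing? On the edge where C1 faces C6, the closest contact at the saddle point is N4···H6 at 2.12 Å. Where N2 passes C3, the nearest approach is N2···Br8 at 2.96 Å. What happens at the axis itself? The angle N5-C7-C3 reads 125° at the saddle point, against 121° in the form it leaves and 121° in the form it reaches. In the form it leaves N5-C7 is 1.42 Å, at the saddle point 1.43 Å, in the form it reaches 1.42 Å. And what does the crossing cost? The scale is gas-phase electronic energy, from the starting form, where nothing else is named. The path passes over a saddle point 6.4 kcal/mol above the start in electronic energy. The path began from one initial conformer. Thermal corrections give 7.3 kcal/mol as the free energy of activation at 298 K (Grimme's treatment of low modes). How do the two ends compare? End minus start comes to 0.2 kcal/mol in electronic energy, and the two count as level. The free energy of the step at 298 K comes to 0.1 kcal/mol. How did the forecast hold up? On the barrier in electronic energy the forecaster gave 3.5 kcal/mol, which is 2.9 kcal/mol too low. On the twist at the start the forecaster named 50°, which is about 20° too narrow.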